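`C[C:7]1(C)[CH2:1][N:5]1[N:6]=O`

C7-N5 and C1-N5 have to break, and I set them against the drawing: `C[C:7]1(C)[CH2:1][N:5]1[N:6]=O>>C[C:7](C)=[CH2:1].O=[N+:6]=[N-:5]`. I see no new bond between atoms that were apart. C7-C1 rises to a double bond, and N5-N6 rises to a double bond. The step drawn here, read from left to right, is a cheletropic loss of nitrous oxide from an N-nitrosoaziridine.

Now the groups. The reactant holds a three-membered ring. C7 carries two methyl groups, and C1 is a methylene end. N5 holds N6 outside the ring, and N6 holds the oxygen. The two carbons on N5 differ. Do C7-N5 and C1-N5 go in one motion, or does one go alone? Which has moved further at the saddle point?

I start with the reactant geometry. It has a C7-N5 distance of 1.45 Å at the reactant end of the path and a C1-N5 distance of 1.44 Å. Now I move to the saddle point. There I find 2.03 Å for C7-N5 and 1.58 Å for C1-N5 at the transition state.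

I need bond orders next. By bond order is meant the Wiberg bond order in the IAO basis, by charge the IAO charge, at B3LYP-D3(BJ)/def2-SVP. The bond order of C7-N5 at the transition state, 0.38, is smaller than that of C1-N5, 0.78. How far has each bond travelled? C7-N5 has covered 59% of the way to its product bond order at the transition state, and C1-N5 has covered 18% of the way to its product bond order. Is this one event on the path? Along the path the bonds change in one stage, and along the path C7-N5 changes before C1-N5. Where does the saddle point lie between the two ends? On average the two breaking bonds stand at 38% of their change in bond order at the transition state, and the transition state is early.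

What of the bonds that rise to double bonds? The saddle point has a bond order of 1.16 for C7-C1 at the transition state and a bond order of 1.49 for N5-N6. The motion across it comes with a single imaginary frequency of 339i cm-1. C7-N5 makes up 81% of the stretching of the two breaking bonds in the imaginary mode.

Does charge move onto N5 as the ring opens? I compare a charge of -0.13 e on N5 at the reactant end of the path with a charge of -0.26 e on N5 at the transition state. And the carbon with the two methyl groups? Here I compare a charge of 0.15 e on C7 at the reactant end of the path with a charge of 0.19 e on C7 at the transition state.

Now the height of the climb. Barriers are counted from the minimum at the reactant end of the path; unless something else is named they are given in free energy (low modes after Grimme, 1 atm), in the gas phase, at ωB97M-V/def2-TZVP//B3LYP-D3(BJ)/def2-SVP. For this step the calculation arrives at a barrier in free energy (low modes after Grimme, 1 atm) above the minimum at the reactant end of the path at ωB97M-V/def2-TZVP//B3LYP-D3(BJ)/def2-SVP in the gas phase that comes to 22.8 kcal/mol. What do surroundings do to the climb? Going from the gas phase to a conductor-like polarizable continuum model of acetonitrile at B3LYP-D3(BJ)/def2-SVP, in electronic energy, lowers the barrier, counted from the reactant at its lowest located minimum, by 3.6 kcal/mol.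

Where does the step end? I land on the two products, `C=C(C)C` and `[N-]=[N+]=O`, with a reaction energy of -27.3 kcal/mol in free energy (low modes after Grimme, 1 atm) between the minima at the two ends of the path at ωB97M-V/def2-TZVP//B3LYP-D3(BJ)/def2-SVP in the gas phase.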